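I begin with what is drawn. One molecule is `[CH:4]#[N+:3][CH2-:5]`. It is a chain of three heavy atoms. C4 at one end holds a single hydrogen and a triple bond to N3. N3 carries the formal positive charge. C5 at the other end is a methylene carbon with the formal negative charge. The other molecule is `C[C:1](CC#N)=[CH2:9]`. Its double bond joins C1 and C9. C1 carries a methyl group and a cyanomethyl group. C9 carries two hydrogens and nothing else. The cyano group stands one carbon away from C1, and I set it aside, as it takes no part in the bonds that form.

What can bond to what? The chain has two carbon ends and the alkene has two carbon ends. Each end of the chain must find one end of the alkene, and then a ring closes. I see two ways to pair them, and I commit to those two. One I call path 1: `[CH:4]#[N+:3][CH2-:5].C[C:1](CC#N)=[CH2:9]>>C[C@@:1]1(CC#N)[CH2:5][N:3]=[CH:4][CH2:9]1`. Here C4-C9 forms and C5-C1 forms. The other I call path 2: `[CH:4]#[N+:3][CH2-:5].C[C:1](CC#N)=[CH2:9]>>C[C@@:1]1(CC#N)[CH:4]=[N:3][CH2:5][CH2:9]1`. Here C4-C1 forms and C5-C9 forms. On both paths the double bond between C1 and C9 drops to a single bond, and the triple bond between C4 and N3 drops to a double bond. Each pairing gives a five-membered ring. On both paths C1 ends up bonded to four carbons. The two rings differ in the new neighbour of C1. In `C[C@:1]1(CC#N)[CH2:9][CH:4]=[N:3][CH2:5]1` that neighbour is the methylene C5. In `C[C@@:1]1(CC#N)[CH:4]=[N:3][CH2:5][CH2:9]1` it is C4, a carbon double-bonded to N3.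

What would one expect from the structures alone? I take the reasoning of a forecaster who had the structures and no numbers. The forecaster reasoned, probably mistakenly, that C5 would be the nucleophilic end of the chain; in this nitrile ylide that end is usually taken to be C4. The forecaster expected that C5 would prefer the open terminus C9. It reasoned that the slender carbon C4 would be the end best able to bond to C1. It argued that a new quaternary center would be least penalized by such a narrow partner. From its premise about C5, it thought that path 1 would be less well matched electronically. The forecaster expected that path 2 would have the lower barrier. The forecaster guessed a size for the gap as well.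

Now the energies. What follows is electronic energy at ωB97M-V/def2-TZVP on geometries from B3LYP-D3(BJ)/def2-SVP in the gas phase, with each barrier counted from the separated molecules, wherever nothing else is named. The blind forecast that path 2 would have the lower barrier holds: the barrier in electronic energy above the separated molecules at ωB97M-V/def2-TZVP//B3LYP-D3(BJ)/def2-SVP in the gas phase on path 2, 7.2 kcal/mol, is lower than that on path 1, 9.7 kcal/mol. On the size of the gap, the blind forecast of 2.5 kcal/mol for the gap by which path 2 would lie below the other, both barriers taken in electronic energy above the separated molecules at ωB97M-V/def2-TZVP//B3LYP-D3(BJ)/def2-SVP in the gas phase, came out exactly right, which counts as a hit.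

I move to the saddle points. Each has two forming bonds to look at, and I take path 1 here. C5-C1 at the transition state of path 1, 2.51 Å, is longer than C4-C9, 2.38 Å. Lengths alone leave me short of what I want, which is how far each new bond has come. Bond orders are Wiberg bond orders in the IAO basis, at B3LYP-D3(BJ)/def2-SVP. C4-C9 and C5-C1 are about equally far along at the transition state of path 1.

Path 2 comes next, with the same two questions. C4-C1 at the transition state of path 2, 2.40 Å, is shorter than C5-C9, 2.46 Å. At the transition state of path 2, C5-C9 and C4-C1 are about equally far along.

Now I place the two saddle points on their paths. The transition state is early in both paths. Side by side, the two paths are about the same in the mean share of their change in bond order that the two forming bonds have made and the synchronicity, all at the transition state.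

Back to the two barriers. Path 2 is favoured over path 1, of the paths computed. As for the distance between them, the barrier in electronic energy above the separated molecules at ωB97M-V/def2-TZVP//B3LYP-D3(BJ)/def2-SVP in the gas phase of path 2 lies 2.5 kcal/mol below that of path 1.

Now the reaction energies, from the separated molecules to each ring. The reaction energy in electronic energy between the separate, relaxed molecules of the two sides at ωB97M-V/def2-TZVP//B3LYP-D3(BJ)/def2-SVP in the gas phase on path 2, -75.1 kcal/mol, is higher than that on path 1, -76.4 kcal/mol.

One check remains. The barrier in electronic energy above the separated molecules at B3LYP-D3(BJ)/def2-SVP in the gas phase on path 2, 4.5 kcal/mol, is lower than that on path 1, 6.6 kcal/mol.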